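Let us put the step on the board and name its bonds: `C1COC([C:4]#[N+:7][S-:9])O1.C[C:3](C)=[N:5]CC#N>>C[C:3]1(C)[C:4](C2OCCO2)=[N:7][S:9][N:5]1CC#N`. Two bonds have to form, C4-C3 and S9-N5. C3-N5 drops to a single bond, and C4-N7, drawn triple on the left, is drawn double on the right. In the left-hand molecule S9 is bonded to N7, with a formal negative charge on S9 and a formal positive charge on N7. In the imine, C3 carries two methyl groups and N5 carries a methylene group with the cyano group on it. The product holds a new ring of five atoms, with one sulfur and two nitrogens in it. The ring with the two oxygens is drawn alike on both sides.

The step drawn here, read from left to right, is a 1,3-dipolar cycloaddition of a nitrile sulfide to an imine. This way round is one of two ways in which these two partners could add; calculation alone does not settle which way such partners take in an experiment.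

Now, what do we mean when we say "the barrier" of this step? From which zero do we count it, and how far does the number move when we change the level on fixed geometries? We fix a convention before any number: the setting, unless another is named: electronic energy, ωB97M-V/def2-TZVP//B3LYP-D3(BJ)/def2-SVP, the gas phase, with a barrier measured from the separated molecules. On that footing the calculation finds a 14.1 kcal/mol barrier in electronic energy above the separated molecules at ωB97M-V/def2-TZVP//B3LYP-D3(BJ)/def2-SVP in the gas phase.

Two partners can also meet in a complex, and that complex is a starting point of its own. Counted from there, the same saddle point carries a 24.4 kcal/mol barrier in electronic energy above the complex of the two partners at ωB97M-V/def2-TZVP//B3LYP-D3(BJ)/def2-SVP in the gas phase. How far apart do the two zeros lie on the level that made the geometries? Counted from the complex of the two partners the barrier in electronic energy at B3LYP-D3(BJ)/def2-SVP in the gas phase is 13.7 kcal/mol higher than counted from the separated molecules. Keep basis-set superposition in mind: with a double-zeta basis, partners that sit close use each other's basis functions, so the complex and the saddle point both come out a few kcal/mol too low relative to the separated molecules.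

Next we keep the geometries fixed and change the level alone. What does each one give? Side by side, on the geometries optimised at B3LYP-D3(BJ)/def2-SVP, the saddle point's and those of the minima on both sides, the barrier in electronic energy above the separated molecules in the gas phase comes to 6.7 kcal/mol at B3LYP-D3(BJ)/def2-SVP, 15.9 kcal/mol at M06-2X/def2-TZVP, 12.1 kcal/mol at ωB97X-D/def2-SVP and 14.1 kcal/mol at ωB97M-V/def2-TZVP. We take the shifts one at a time. With B3LYP-D3(BJ)/def2-SVP as the reference, M06-2X/def2-TZVP//B3LYP-D3(BJ)/def2-SVP gives a barrier, counted from the separated molecules, that is 9.2 kcal/mol higher, in electronic energy in the gas phase. Then the second shift: with B3LYP-D3(BJ)/def2-SVP as the reference, ωB97X-D/def2-SVP//B3LYP-D3(BJ)/def2-SVP gives a barrier, counted from the separated molecules, that is 5.4 kcal/mol higher, in electronic energy in the gas phase.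

Where does the step lead? The calculation assigns it a -29.2 kcal/mol reaction energy in electronic energy between the minima at the two ends of the path at ωB97M-V/def2-TZVP//B3LYP-D3(BJ)/def2-SVP in the gas phase. We write beside it a -18.6 kcal/mol reaction energy in electronic energy between the minima at the two ends of the path at B3LYP-D3(BJ)/def2-SVP in the gas phase.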